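Let us put the first reaction on the board as drawn: `COC[N:3]=[N+:1]=[N-:4].FC(F)(F)C[C:2]#[CH:7]>>COC[n:3]1[n:1][n:4][c:2](CC(F)(F)F)[cH:7]1`. The azide carries a methoxymethyl group on N3, N1 stands in the middle, and N4 is the bare end. The alkyne offers C7, which bears a hydrogen, and C2, which bears a methylene. That methylene bears a trifluoromethyl group. We see two bonds to form, N3-C7 and N4-C2, and these close the ring. Now we make one change and leave the azide as it is: the partner becomes `[CH:7]#[C:2]COC(F)(F)F`, with an oxygen set between the methylene and the trifluoromethyl group. We call this the trifluoromethoxy member. The change sits beyond the methylene on C2, so it falls on no atom that gains a bond, though the changed group stands on an atom next to one.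

What might one make of that from the structures alone? The forecaster reasoned that both groups would act through the saturated methylene alone. It argued that a pull on the alkyne should help the azide. The forecaster judged that the oxygen on the methylene would pull somewhat harder than the trifluoromethyl group. The forecaster reasoned that lone pairs on that oxygen might give part of the pull back, which is probably mistaken, as the saturated methylene keeps them out of conjugation with the alkyne. It concluded that the two effects would nearly cancel. It expected the two barriers to be about the same with the trifluoromethoxy member a little lower.

Unless something else is named, an energy here is an electronic energy at ωB97M-V/def2-TZVP on geometries from B3LYP-D3(BJ)/def2-SVP in the gas phase and a barrier is counted from the separated molecules. The blind forecast that the two barriers would come out about the same does not hold: the barrier in electronic energy above the separated molecules at ωB97M-V/def2-TZVP//B3LYP-D3(BJ)/def2-SVP in the gas phase for the trifluoromethoxy member, 16.6 kcal/mol, is lower than that for the trifluoromethyl member, 18.2 kcal/mol. On the spacing of the two, the blind forecast of 0.4 kcal/mol for the gap between the two barriers in electronic energy above the separated molecules at ωB97M-V/def2-TZVP//B3LYP-D3(BJ)/def2-SVP in the gas phase came out 1.2 kcal/mol too small. Put as one step across the pair, the barrier in electronic energy above the separated molecules at ωB97M-V/def2-TZVP//B3LYP-D3(BJ)/def2-SVP in the gas phase of the trifluoromethyl member lies 1.6 kcal/mol above that of the trifluoromethoxy member.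

Let us look at each transition state in turn. The group we changed hangs on the C2 side, so we ask about N4-C2 to begin with. Here we find N4-C2 measuring 2.21 Å at the transition state of the trifluoromethyl member, beside N4-C2 measuring 2.24 Å at the transition state of the trifluoromethoxy member. Then we turn to N3-C7, at the terminal alkyne carbon. The bond orders are of Wiberg's kind, in the IAO basis, at B3LYP-D3(BJ)/def2-SVP. Across the pair, the two members are about the same in the N3-C7 distance, the share of its change in bond order that N3-C7 has made and the share of its change in bond order that N4-C2 has made, all at the transition state.

How evenly do the two new bonds come in? N3-C7 and N4-C2 are about equally far along at the transition state of the trifluoromethyl member, and N3-C7 and N4-C2 are about equally far along at the transition state of the trifluoromethoxy member. And where on the path do we stand? The transition state is early in both members.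

Where does the step end? The drawn products are `COCn1cc(CC(F)(F)F)nn1` and `COCn1cc(COC(F)(F)F)nn1`, each with the new ring closed. The reaction energy in electronic energy between the separate, relaxed molecules of the two sides at ωB97M-V/def2-TZVP//B3LYP-D3(BJ)/def2-SVP in the gas phase for the trifluoromethoxy member, -77.1 kcal/mol, and that for the trifluoromethyl member, -76.6 kcal/mol, are about the same. We close the board with a second pair of barriers: the barrier in electronic energy above the separated molecules at B3LYP-D3(BJ)/def2-SVP in the gas phase for the trifluoromethoxy member, 11.0 kcal/mol, is lower than that for the trifluoromethyl member, 12.7 kcal/mol.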